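How much can one group that stands off the reacting atoms do to this addition of an aldehyde across a furan ring? The methoxycarbonyloxy member, as drawn: `CC(=O)N[c:1]1o[cH:8][cH:4][cH:3]1.COC(=O)OC[CH:6]=[O:2]>>COC(=O)OC[C@H:6]1[C@@H:8]2O[C@@:1](NC(C)=O)([CH:3]=[CH:4]2)[O:2]1`. The 2-furyl member: `CC(=O)N[c:1]1o[cH:8][cH:4][cH:3]1.c1coc(C[CH:6]=[O:2])c1>>CC(=O)N[C@:1]12O[C@H:8]([CH:4]=[CH:3]1)[C@H:6](Cc1ccco1)[O:2]2`. Both use the same furan, `CC(=O)N[c:1]1o[cH:8][cH:4][cH:3]1`, with the amide nitrogen on C1. C1 and C8 flank the ring oxygen, and C3 and C4 complete the ring. Reading the drawings: the aldehyde carbon C6 bonds to C8, and the aldehyde oxygen O2 bonds to C1. Two bonds form, C8-C6 and C1-O2. C6-O2 drops to a single bond, and so do C8-C4 and C3-C1, while C4-C3 rises to a double bond.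

The one change is the group on the methylene carbon attached to C6: methoxycarbonyloxy in one member, 2-furyl in the other. That methylene carbon gains and loses no bond, so the group stands one atom beyond C6. Open points for later me: does the barrier move at all? Does either new bond respond? Where does the step end?

Barrier now. The level is ωB97M-V/def2-TZVP//B3LYP-D3(BJ)/def2-SVP in the gas phase, the energies are given in electronic energy and a barrier is counted from the separated molecules, unless something else is named. On swapping the group, going from the 2-furyl member to the methoxycarbonyloxy member lowers the barrier in electronic energy above the separated molecules at ωB97M-V/def2-TZVP//B3LYP-D3(BJ)/def2-SVP in the gas phase by 2.1 kcal/mol, from 16.7 kcal/mol to 14.6 kcal/mol.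

Next, the transition states. In both members the shape is endo, and the reacting atoms form a ring of six atoms. By bond order is meant the Wiberg bond order in the IAO basis, at B3LYP-D3(BJ)/def2-SVP. C6 carries the chain with the group. The bond to ask about is therefore C8-C6, and then C1-O2. How far has each come? At the transition state of the methoxycarbonyloxy member, C8-C6 is further along than C1-O2. In the 2-furyl member, at the transition state of the 2-furyl member, C1-O2 is less advanced than C8-C6. Setting the two members side by side, the two members are about the same in the mean share of their change in bond order that the two forming bonds have made, the share of its change in bond order that C8-C6 has made, the share of its change in bond order that C1-O2 has made and the synchronicity, all at the transition state. Along the path, the transition state is central in both members.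

And the end of the step? Here the reaction energy in electronic energy between the separate, relaxed molecules of the two sides at ωB97M-V/def2-TZVP//B3LYP-D3(BJ)/def2-SVP in the gas phase for the 2-furyl member, -4.3 kcal/mol, and that for the methoxycarbonyloxy member, -4.3 kcal/mol, are about the same.

Back to the barriers for a closing look: the barrier in electronic energy above the separated molecules at B3LYP-D3(BJ)/def2-SVP in the gas phase for the methoxycarbonyloxy member, 12.6 kcal/mol, is lower than that for the 2-furyl member, 15.2 kcal/mol.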